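`CC(C)(C)[N:8]=[N+:6]=[N-:1].COC[CH:5]=[CH2:7]>>COC[C@H:5]1[N:1]=[N:6][N:8](C(C)(C)C)[CH2:7]1`

`C=C[N:8]=[N+:6]=[N-:1].COC[CH:5]=[CH2:7]>>C=C[N:8]1[N:6]=[N:1][C@H:5](COC)[CH2:7]1`

The two reactions drawn here belong to one class: read from left to right, each is a 1,3-dipolar cycloaddition of an azide to an alkene.

The single change between the two structures is the group on N8 of the azide. The tert-butyl member carries a tert-butyl group there, a quaternary carbon with three methyl groups, and the vinyl member carries a vinyl group, a two-carbon unit whose carbon-carbon double bond is attached directly to N8. N8 is itself a reacting atom: in each member the changed group sits on an atom that gains a bond. The azide is a chain of three nitrogens, N8, N6 and N1, with a formal plus charge on N6 and a formal minus charge on N1. The partner in both members is one molecule, methyl allyl ether, an alkene with a methylene end, C7, and an inner carbon, C5, that bears the methoxymethyl group. Two bonds form: N8-C7 and N1-C5. N8-N6 drops to a single bond, and C7-C5 drops to a single bond. No bond is drawn as breaking. The double bond of the vinyl group stands intact in the product of the vinyl member. Each product is a triazoline, a five-membered ring of N8, N6, N1, C5 and C7 with a double bond between N6 and N1; N8 holds the tert-butyl or vinyl group, and C5 holds the methoxymethyl group.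

A barrier means, for both members, the height above the separated molecules; one set of geometries, from B3LYP-D3(BJ)/def2-SVP, serves both kinds of energy, and the harmonic frequencies come from there too; no lower barrier is named where the two lie within 1.0 kcal/mol; all barriers here come from one level, B3LYP-D3(BJ)/def2-SVP, in the gas phase; a free energy here means 298.15 K and an ideal gas at 1 atm for every molecule; from two separated molecules a barrier in free energy also counts the free motion that is lost when the two move as one at the saddle point, which the electronic energy leaves out.

In electronic energy the barrier is 14.3 kcal/mol for the tert-butyl member and 13.5 kcal/mol for the vinyl member; at 0.8 kcal/mol apart the two are too close to call.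

For the tert-butyl member the barrier in free energy is 28.0 kcal/mol, for the vinyl member it is 26.9 kcal/mol: the vinyl member has the lower one, by 1.1 kcal/mol.

The tert-butyl member's barrier moves by +13.7 kcal/mol from electronic energy to free energy, the vinyl member's by +13.4 kcal/mol; taken as the vinyl member's barrier less the tert-butyl member's, the gap is -0.8 kcal/mol in electronic energy and -1.1 kcal/mol in free energy, a move of 0.3 kcal/mol.

For the 490 pairs counted in this class, which 505 reactions make up, the median size of a barrier's move is 13.8 kcal/mol, that of a gap's move 0.5 kcal/mol; 1.0 kcal/mol or less holds for eight of ten gaps; the order that is called in electronic energy, in 278 pairs, stands in free energy in 222, is turned round in none and is too close to call in 56; this pair is among those counted.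

For a further pair of this class, the gap in electronic energy stands for the gap in free energy, give or take 1.0 kcal/mol in eight cases of ten; the barriers themselves move at least twice as far: 13.8 kcal/mol in the median against 0.5 kcal/mol; these numbers leave aside how near the harmonic treatment comes to the truth.

Here the gap moves by 0.3 kcal/mol and so lies within the 1.0 kcal/mol that eight of ten keep; the order of the two is too close to call in electronic energy and called in free energy, with the vinyl member the lower.

How often such an estimate holds was counted on some computed cases of the class; for further cases it may hold less often.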